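`COc1cccc(C(C)(C)[S@@H+:8][SiH2-:5])c1`

Which bonds change in this step, and what does its barrier say about a further step of the same class? The reacting atoms are sulfur S8 and silicon Si5, which are bonded to each other; S8 also carries the hydrogen H8 and a carbon that bears two methyl groups and a benzene ring. The reaction as drawn is `COc1cccc(C(C)(C)[S@@H+:8][SiH2-:5])c1>>COc1cccc(C(C)(C)[S:8][SiH3:5])c1`. As drawn, from left to right, this step is a shift of a hydrogen from sulfur to silicon in the Lewis adduct of a silylene with a single thiol molecule, the second half of the insertion into the S-H bond, computed in the gas phase.

The benzene ring carries that carbon and, meta to it, a methoxy group. In the reactant, S8 bears a formal positive charge and has three neighbours: H8, Si5 and the carbon. Si5 bears a formal negative charge and has three neighbours as well: S8 and two hydrogens. Two bonds are drawn to change, and H8 stands in both of them. The S8-H8 bond breaks, and the Si5-H8 bond forms. In the product, Si5 bears three hydrogens, S8 has two neighbours, Si5 and the carbon, and both atoms are drawn uncharged.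

In this class one molecule passes through the saddle point; its barriers here are measured from the reactant at its lowest located minimum, at B3LYP-D3(BJ)/def2-SVP, on that level's own geometries and harmonic frequencies, the gas ideal at 1 atm, 298.15 K. The Gibbs free energy of activation is the electronic barrier plus the changes in zero-point energy and thermal enthalpy, plus the entropy term, which is minus the temperature times the change in entropy. -2.0 kcal/mol: that is the correction of this step, whose barrier is 18.2 kcal/mol in electronic energy and 16.2 kcal/mol in free energy. With 141 of the class's steps counted the median correction is -2.2 kcal/mol; four in five range from -2.8 kcal/mol to -1.7 kcal/mol; the step told here lies inside that range. Take 2.2 kcal/mol off a further step's electronic barrier to estimate its barrier in free energy; of the class's counted steps at least four in five lay within the margin, 0.6 kcal/mol. Tried on this step: 18.2 kcal/mol with 2.2 kcal/mol taken off comes to 16.0 kcal/mol; the calculation gives 16.2 kcal/mol: 0.2 kcal/mol off, inside the margin.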